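In `O=C(c1ccc([C:8]#[N+:7][S-:9])cc1)C(F)(F)F.Br[C:2]#[CH:4]>>O=C(c1ccc(-[c:8]2[n:7][s:9][cH:4][c:2]2Br)cc1)C(F)(F)F`, two new bonds, C8-C2 and S9-C4, have to form, and no bond has to break outright. The partners as drawn are a nitrile sulfide and bromoacetylene. In the nitrile sulfide, an aryl ring carries the three-atom chain C8, N7, S9, with a triple bond C8-N7, a formal positive charge on N7 and a formal negative charge on S9. C8 is bonded to the aryl ring, and S9 is the terminal atom of the chain. The para position of that aryl ring holds a trifluoroacetyl group, and none of its bonds stands among those that change. In bromoacetylene, the triple bond C2-C4 has bromine on C2 and hydrogen on C4.

Each partner thus offers two ends: C8 and S9 on the one side, C2 and C4 on the other. Joining end to end closes a ring, with C8 taking C2, the carbon that bears bromine, and S9 taking C4, the carbon that bears hydrogen. The opposite orientation of the alkyne places bromine on the carbon next to sulfur; that isomer is not part of this step.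

The product is an isothiazole, a five-membered ring as drawn, with nitrogen and sulfur as neighbours. Read around from the carbon that bears the aryl group, the ring runs C8, N7, S9, C4, C2 and back to C8. The formal charges on N7 and S9 are gone in the neutral product. Neither triple bond remains as drawn: C8-N7 and C2-C4 each drop in order and become bonds of the ring. The link between nitrogen and sulfur stays in place, now inside the ring. What remains to be settled is the height of the barrier.

No structure was relaxed in a solvent: each number there rests on single points at the gas-phase geometries and is set against the gas phase; energies are electronic, at B3LYP-D3(BJ)/def2-SVP, the barrier counted from the complex of the two partners; 0.5 kcal/mol or less counts as about the same. For the formation of C8-C2 and S9-C4, the calculation finds a barrier of 15.0 kcal/mol in the gas phase. Acetonitrile raises the barrier by 0.9 kcal/mol in the conductor-like model and raises it by 0.5 kcal/mol in SMD: the second counts as about the same as in the gas phase. Toluene raises the barrier by 0.4 kcal/mol in the conductor-like model and raises it by 0.3 kcal/mol in SMD: both count as about the same as in the gas phase. In the conductor-like model the barrier comes out about the same in acetonitrile and in toluene: 0.5 kcal/mol apart. Charges are IAO charges. The labelled atoms as drawn are C8, N7 and S9 of the nitrile sulfide chain and C2 and C4 of the alkyne, where C8-C2 and S9-C4 form and C8-N7 and C2-C4 drop in order. At the transition state the labelled atoms bear 0.12 e more charge, signs aside, than at the reactant end of the path. Of every 100 steps computed alike whose labelled atoms bear over 0.10 e more charge, signs aside, at the transition state, acetonitrile in the conductor-like model lowers the barrier in 62, leaves it about the same in 21 and raises it in 17: this step is one of the 17 with the higher barrier; in SMD acetonitrile leaves this step's barrier about the same.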